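The forecaster thought of the bridged frame before anything else. We put that frame on the board, with what comes out of it: `c1coc([C@H:1]2[C@H:6]3[CH:5]=[CH:3][C@H:2]([CH:9]=[CH:8]3)[CH2:7]2)n1>>[cH:3]1[cH:5][cH:6][cH:8][cH:9][cH:2]1.c1coc([CH:1]=[CH2:7])n1`. The step drawn here, read from left to right, is a retro-Diels-Alder loss of an alkene from a bicyclooctadiene to an arene.

Let us read the drawing slowly. C2 and C6 are the bridgeheads. Three bridges join them: C3 and C5 with a double bond between them, C8 and C9 with a double bond between them, and the saturated pair C1 and C7. C1 is bonded to C6 and carries the oxazole ring, and C7 is a methylene bonded to C2. Two bonds break, C6-C1 and C2-C7. The six carbons C2, C3, C5, C6, C8 and C9 end up as the arene `c1ccccc1`, and C1 and C7 leave as the vinyl group of `C=Cc1ncco1`.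

Now we walk the forecaster's road, with only this drawing in hand. The forecaster reasoned that the gain of the arene and the release of two fragments should ease the climb. The forecaster argued that two sigma bonds would still have to be paid for at once. From that balance the forecaster inferred a value for the barrier.

Next came the two breaking bonds. The forecaster reasoned that they would not be equivalent. The forecaster argued that the oxazole ring on C1 could delocalize the partial radical or positive character developing there as C6-C1 stretches. The bare methylene C7 would have no such help. The forecaster concluded that C6-C1 would be considerably longer than C2-C7 at the transition state. The forecaster assumed a definite length for each of them. The forecaster pictured a moderately stretched bicyclic frame and not a loosely bound pair of fragments. Such a transition state would be central, the forecaster judged.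

Now we open the calculation and stay with the geometry for a while. Take C6-C1, on the oxazole side: in the calculation this bond goes from a C6-C1 distance of 1.59 Å at the reactant end of the path to a C6-C1 distance of 2.27 Å at the transition state. The forecast of 2.30 Å for C6-C1 was 0.03 Å too long, which counts as a hit. On the methylene side, the optimised structures have a C2-C7 distance of 1.57 Å at the reactant end of the path and a C2-C7 distance of 1.93 Å at the transition state. The forecast of 2.10 Å for C2-C7 was 0.17 Å too long.

Distances are one view of the saddle point, and the electrons give us another. By bond order is meant the Wiberg bond order in the IAO basis, by charge the IAO charge, at B3LYP-D3(BJ)/def2-SVP. The two breaking bonds stand at a bond order of 0.37 for C6-C1 at the transition state and a bond order of 0.58 for C2-C7. In the departing pair of carbons we find a bond order of 1.33 for C7-C1. Around the six-carbon ring, the C6 end carries a bond order of 1.23 for C6-C5 and a bond order of 1.23 for C6-C8. The C2 end carries a bond order of 1.17 for C3-C2 and a bond order of 1.16 for C2-C9. The two drawn double bonds of the ring stand at a bond order of 1.67 for C5-C3 and a bond order of 1.67 for C9-C8.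

How far has each breaking bond come? C6-C1 has covered 60% of the way to its product bond order, and C2-C7 has covered 40% of the way to its product bond order. The two breaking bonds have made 50% of their change in bond order on average. The blind forecast that the transition state would be central holds: the transition state is central.

That leaves the energies, and we begin with the two ends of the step. The level is ωB97M-V/def2-TZVP//B3LYP-D3(BJ)/def2-SVP in the gas phase and the energies are given in free energy (low modes after Grimme, 1 M), unless something else is named; a barrier is counted from the reactant at its lowest located minimum. For the step as drawn, we have a reaction energy in free energy (low modes after Grimme, 1 M) between the separate, relaxed molecules of the two sides at ωB97M-V/def2-TZVP//B3LYP-D3(BJ)/def2-SVP in the gas phase that comes to -16.1 kcal/mol.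

What does a continuum around the molecule do to the climb? Going from the gas phase to the SMD (solvation model based on density) continuum model of toluene at B3LYP-D3(BJ)/def2-SVP, in electronic energy, moves the barrier, counted from the reactant at its lowest located minimum, by 0.1 kcal/mol, which counts as about the same. Going from the gas phase to the SMD (solvation model based on density) continuum model of acetonitrile at B3LYP-D3(BJ)/def2-SVP, in electronic energy, moves the barrier, counted from the reactant at its lowest located minimum, by 0.5 kcal/mol, which counts as about the same.

Now for the height of the climb itself, across the functionals. Keeping the structures of the saddle point and of the minima on both sides as B3LYP-D3(BJ)/def2-SVP gave them, the barrier in free energy (low modes after Grimme, 1 M) above the reactant at its lowest located minimum in the gas phase is 20.5 kcal/mol at B3LYP-D3(BJ)/def2-SVP, 25.8 kcal/mol at M06-2X/6-311+G(d,p), 25.4 kcal/mol at M06-2X/def2-TZVP, 28.1 kcal/mol at ωB97X-D/def2-TZVP and 29.0 kcal/mol at ωB97M-V/def2-TZVP. The blind forecast of 32.0 kcal/mol for the barrier in free energy (low modes after Grimme, 1 M) above the reactant at its lowest located minimum at ωB97M-V/def2-TZVP//B3LYP-D3(BJ)/def2-SVP in the gas phase was 3.0 kcal/mol too high.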